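How high is the barrier of the step `COC(=O)[C@:9]12C[C@H](F)[C@H:3]([CH:6]=[CH:4]1)[O:2][C:7]2=O>>COC(=O)[C:9]1=[CH:4][CH:6]=[CH:3][C@@H](F)C1.O=[C:7]=[O:2]`, and how does that number depend on the way it is counted?

The bridgehead C9 carries the methyl ester group and the lactone carbonyl carbon C7, and it is also joined to a ring methylene and to C4. C3, the other bridgehead, carries the lactone oxygen O2 and C6, and its third neighbour is the ring carbon that bears the fluorine. C4 and C6 are the two carbons of the ring double bond. Bonds C9-C7 and C3-O2 break, so C7 and O2 leave as carbon dioxide, and O2-C7 rises to a double bond. C9-C4 and C6-C3 rise to double bonds, C4-C6 drops to a single bond, and a six-membered ring remains with a conjugated diene that carries the ester group.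

The step drawn here, read from left to right, is a retro-Diels-Alder loss of carbon dioxide from the bicyclic adduct of a 2-pyrone and an alkene.

The forecaster reasoned that the ester group on C9 would lower the transition state through conjugation developing with the new diene. It expected the new carbon dioxide molecule to carry the reaction downhill in electronic energy. The forecaster reasoned that the gain would be tempered because the reactant already holds a lactone carbonyl and a carbon-carbon double bond.

The first energy needed is the barrier itself. Energies are given in electronic energy at ωB97M-V/def2-TZVP//B3LYP-D3(BJ)/def2-SVP in the gas phase and a barrier is counted from the reactant at its lowest located minimum, unless something else is named. The step faces a 36.2 kcal/mol barrier above the reactant at its lowest located minimum, in electronic energy at ωB97M-V/def2-TZVP//B3LYP-D3(BJ)/def2-SVP in the gas phase. The blind forecast of 30.0 kcal/mol for the barrier in electronic energy above the reactant at its lowest located minimum at ωB97M-V/def2-TZVP//B3LYP-D3(BJ)/def2-SVP in the gas phase turned out 6.2 kcal/mol too low.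

Bare electronic energy is the first of several kinds of energy in which this saddle point can be quoted. Zero-point energy is the vibrational energy that a molecule keeps even in the lowest level of each of its vibrations. With this term included, the step has a 33.9 kcal/mol barrier above the reactant at its lowest located minimum, in electronic energy with zero-point energy at ωB97M-V/def2-TZVP//B3LYP-D3(BJ)/def2-SVP in the gas phase. Enthalpy brings a 34.3 kcal/mol barrier above the reactant at its lowest located minimum, in enthalpy at ωB97M-V/def2-TZVP//B3LYP-D3(BJ)/def2-SVP in the gas phase. Free energy with harmonic vibrations comes to a 33.4 kcal/mol barrier above the reactant at its lowest located minimum, in free energy (harmonic, 1 atm) at ωB97M-V/def2-TZVP//B3LYP-D3(BJ)/def2-SVP in the gas phase. The molar standard state gives a 33.4 kcal/mol barrier above the reactant at its lowest located minimum, in free energy (harmonic, 1 M) at ωB97M-V/def2-TZVP//B3LYP-D3(BJ)/def2-SVP in the gas phase. Low modes after Grimme give a 33.5 kcal/mol barrier above the reactant at its lowest located minimum, in free energy (low modes after Grimme, 1 atm) at ωB97M-V/def2-TZVP//B3LYP-D3(BJ)/def2-SVP in the gas phase. With these low modes and the molar standard state, the saddle point stands at a 33.5 kcal/mol barrier above the reactant at its lowest located minimum, in free energy (low modes after Grimme, 1 M) at ωB97M-V/def2-TZVP//B3LYP-D3(BJ)/def2-SVP in the gas phase.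

Where does the count start? The reactant is one molecule, and the path has its own minimum at that end. That zero carries a 36.2 kcal/mol barrier above the minimum at the reactant end of the path, in electronic energy at ωB97M-V/def2-TZVP//B3LYP-D3(BJ)/def2-SVP in the gas phase.

The step leads on to the diene and carbon dioxide. The path spans a -9.6 kcal/mol reaction energy between the minima at the two ends of the path, in electronic energy at ωB97M-V/def2-TZVP//B3LYP-D3(BJ)/def2-SVP in the gas phase. The geometry calculation has a -14.1 kcal/mol reaction energy between the minima at the two ends of the path, in electronic energy at B3LYP-D3(BJ)/def2-SVP in the gas phase. The step ends with a -7.3 kcal/mol reaction energy between the separate, relaxed molecules of the two sides, in electronic energy at ωB97M-V/def2-TZVP//B3LYP-D3(BJ)/def2-SVP in the gas phase. The blind forecast of -14.0 kcal/mol for the reaction energy in electronic energy between the separate, relaxed molecules of the two sides at ωB97M-V/def2-TZVP//B3LYP-D3(BJ)/def2-SVP in the gas phase turned out 6.7 kcal/mol too low.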